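Take a look at the drawing, and at what sits on and next to the reacting atoms: `O=c1o[cH:3][c:9](-c2ccccc2)[cH:8][cH:5]1.FC(F)[C:1]#[CH:2]>>O=C1O[C@@H:3]2[C:9](c3ccccc3)=[CH:8][C@H:5]1[C:1](C(F)F)=[CH:2]2`. As drawn, from left to right, this step is a Diels-Alder reaction of a 2-pyrone with an alkyne.

What do you have on the left? The pyrone, `O=c1[cH:5][cH:8][c:9](-c2ccccc2)[cH:3]o1`, is a six-membered ring holding one oxygen atom and a carbonyl group. C3 carries a hydrogen and stands next to the ring oxygen. C5 also carries a hydrogen, and it stands next to the carbonyl carbon. A phenyl group sits on C9, right beside C3. Its partner, `[CH:2]#[C:1]C(F)F`, is a terminal alkyne: C2 carries a hydrogen and C1 carries a difluoromethyl group.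

And on the right? You have one molecule, `O=C1O[C@H:3]2[CH:2]=[C:1](C(F)F)[C@@H:5]1[CH:8]=[C:9]2c1ccccc1`, a bicycle in which three bridges of two atoms each join C3 to C5. C3 and C5 are its two stereocentres, each with a hydrogen on it.

Which bonds are new? Two bonds form, C5-C1 and C3-C2. The carbon with the difluoromethyl group is thus bonded to the atom next to the carbonyl carbon, and the alkyne's hydrogen-bearing carbon to the atom next to the ring oxygen.

What is gone? No link between two atoms is lost; the bond types change instead. C9-C3 drops to a single bond. C5-C8 drops to a single bond as well. C8-C9 rises to a double bond. C1-C2, a triple bond in the alkyne, is a double bond in the product.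

Energies, geometries and harmonic frequencies alike come from B3LYP-D3(BJ)/def2-SVP, gas phase; each reaction energy is the difference between the separate, relaxed molecules of the two sides: what the product side has, less what the reactant side has; in this class two molecules become one; free energies are for ideal gases at 298.15 K, each species at 1 atm. This step's reaction energy: -44.8 kcal/mol in electronic energy, -26.9 kcal/mol in free energy; the correction is +17.9 kcal/mol. By itself the entropy term is +14.7 kcal/mol: of two molecules' translation and rotation only one molecule's is left in the product; the rest of the correction, +3.2 kcal/mol, is zero-point energy and thermal enthalpy. Leaving the class aside and counting all 22,021 computed steps in which two molecules become one, none larger than 28 non-hydrogen atoms, the median of the corrections is +18.1 kcal/mol and four in five fall between +16.1 kcal/mol and +19.7 kcal/mol; where no class is known, add 18.1 kcal/mol to the electronic reaction energy and keep a margin of 2.0 kcal/mol. The margin is too narrow for some kinds of joining, though, whose correction is only about 15 kcal/mol. In this class by itself 389 steps are counted: a median correction of +18.1 kcal/mol, with four in five from +16.6 kcal/mol to +18.9 kcal/mol; this step's own correction lies inside that range. The finer rule puts the reaction energy in free energy of a further step of the class at its electronic reaction energy plus 18.1 kcal/mol, margin 1.5 kcal/mol, as far as that range reaches from the median; neither margin says how accurate a reaction energy is at this level: each measures the spread of the correction. On this step, by the count of molecules alone, -44.8 kcal/mol plus 18.1 kcal/mol gives -26.7 kcal/mol, 0.2 kcal/mol from the computed -26.9 kcal/mol: inside the count's margin of 2.0 kcal/mol. The class's rule on this step: -44.8 kcal/mol plus 18.1 kcal/mol gives -26.7 kcal/mol, 0.2 kcal/mol from the computed -26.9 kcal/mol, inside the class's margin of 1.5 kcal/mol; of the two rules neither lands nearer.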